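Look at the reactant, `N=[C:8]=[C:3](N)[C:7](O)=[O:4]`, and take stock of what sits where. C8 is the middle carbon of a cumulated unit: it carries a double bond to an imine nitrogen on one side and a double bond to C3 on the other. C3 bears an amino group and is joined to C7, the carbon of a carboxylic acid group. On C7 you find a hydroxyl group and the carbonyl oxygen O4.

Now the product, `[H]/N=[C:8]1/[O:4][C:7](O)=[C:3]1N`. What has happened? O4 is bonded to C8, so a ring has closed. C8-O4 forms. C3-C8 drops to a single bond, C7-C3 rises to a double bond, and C7-O4 drops to a single bond. The imine nitrogen stays doubly bonded to C8, outside the ring, and the amino and hydroxyl groups stay where they were. How many atoms take part at the saddle point? Four: there the reacting atoms C8, C3, C7 and O4 form a ring of four atoms.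

The saddle point and the minima on both sides of it were optimised at B3LYP-D3(BJ)/def2-SVP; each other level is a single point on those geometries. That leaves you with these questions. How high is the climb to this ring closure? And how much does that number move when the level changes?

A word on conventions before any energy: barriers are counted from the minimum at the reactant end of the path; unless something else is named they are given in electronic energy, in the gas phase, at B3LYP-D3(BJ)/def2-SVP.

Start with the climb. According to the calculation, on the geometries optimised at B3LYP-D3(BJ)/def2-SVP, the saddle point's and those of the minima on both sides, the barrier in electronic energy above the minimum at the reactant end of the path in the gas phase comes to 32.2 kcal/mol at B3LYP/def2-SVP, 32.7 kcal/mol at M06-2X/def2-TZVP and 32.6 kcal/mol at B3LYP-D3(BJ)/def2-SVP.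

What about the energy of the closed product against the open reactant? For the closure the calculation gives a reaction energy of 29.2 kcal/mol in electronic energy between the minima at the two ends of the path at B3LYP-D3(BJ)/def2-SVP in the gas phase. Next it gives a reaction energy of 28.4 kcal/mol in electronic energy between the minima at the two ends of the path at B3LYP/def2-SVP//B3LYP-D3(BJ)/def2-SVP in the gas phase. Then it gives a reaction energy of 25.4 kcal/mol in electronic energy between the minima at the two ends of the path at M06-2X/def2-TZVP//B3LYP-D3(BJ)/def2-SVP in the gas phase.

Now the shifts of the barrier, in the same order. According to the calculation, going from B3LYP-D3(BJ)/def2-SVP to B3LYP/def2-SVP//B3LYP-D3(BJ)/def2-SVP, in electronic energy in the gas phase, moves the barrier, counted from the minimum at the reactant end of the path, by 0.4 kcal/mol, which counts as about the same. Likewise, going from B3LYP-D3(BJ)/def2-SVP to M06-2X/def2-TZVP//B3LYP-D3(BJ)/def2-SVP, in electronic energy in the gas phase, moves the barrier, counted from the minimum at the reactant end of the path, by 0.1 kcal/mol, which counts as about the same.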